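In `C/[CH:8]=[CH:6]\C.C[C:5](N)=[O:7]>>C[C@@:5]1(N)[O:7][C@@H:6](C)[C@H:8]1C`, a methyl group and one hydrogen sit on each alkene carbon, C6 and C8, while the carbonyl carbon C5 bears a methyl group and an amino group beside its oxygen O7. The two methyl groups of the alkene are drawn cis across C6-C8, and O7 carries no further group.

A carbon-carbon bond forms, a carbon-oxygen bond forms, a carbon-carbon double bond becomes a single bond and a carbon-oxygen double bond becomes a single bond: this pattern the step shares with the other members of its class, steps that start from two molecules, all from a public data set, all recomputed at one level. Membership goes by the changing bonds and by which of them share an atom, not by what else the molecules bear; the largest member has 10 non-hydrogen atoms.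

The first molecule is an alkene with four carbons, and the second is acetamide, whose amino nitrogen has two hydrogens and is bonded directly to C5. The new links run crosswise between the two molecules. C5-C8 forms, joining the carbonyl carbon to one alkene carbon. O7-C6 forms, joining the carbonyl oxygen to the other alkene carbon. C6-C8 drops to a single bond, and C5-O7 drops to a single bond. At the transition state, C5, C8, C6 and O7 form a ring of four atoms.

The product is an oxetane, and what is new in it is a four-membered ring of one oxygen and three carbons. C5 now bears a methyl group, the amino group, O7 and C8. C6 now bears a methyl group, a hydrogen, O7 and C8, and C8 bears a methyl group, a hydrogen, C5 and C6.

In this class two molecules meet at the saddle point; its barriers here are measured from the separated molecules, at B3LYP-D3(BJ)/def2-SVP, on that level's own geometries and harmonic frequencies, each gas ideal at 1 atm, 298.15 K. From electronic to Gibbs free energy a barrier adds three changes: zero-point energy, thermal enthalpy, and entropy times minus the temperature. In electronic energy the barrier is 58.8 kcal/mol, in free energy 73.4 kcal/mol: this step's correction comes to +14.6 kcal/mol. Two molecules become one unit at the saddle point, so free motion turns into vibration: the entropy term alone comes to +14.6 kcal/mol. Over 181 counted steps of the class: a median correction of +13.7 kcal/mol, +12.1 kcal/mol to +15.3 kcal/mol for four in five; this step's correction lies inside that range. Adding 13.7 kcal/mol to the electronic barrier of each of these steps gave the one in free energy to within 1.6 kcal/mol in at least four cases in five: the margin to keep. On this step the rule predicts 72.5 kcal/mol, the calculation finds 73.4 kcal/mol, 0.9 kcal/mol away, inside the margin.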